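Let us put the two partners on the board: the diene `CS(=O)(=O)[C:8]([CH:4]=[CH2:6])=[CH2:2]` and the aldehyde `c1coc(C[CH:9]=[O:1])c1`, with the product `CS(=O)(=O)[C:8]1=[CH:4][CH2:6][O:1][C@H:9](Cc2ccco2)[CH2:2]1` beside them. Reading the diene from end to end, we have the methylene end C2, then C8, then C4, then the methylene end C6. The methylsulfonyl group stands on C8. The aldehyde carbon C9 holds the oxygen O1, one hydrogen and a methylene, and that methylene carries the 2-furyl ring. Two bonds form: C2-C9 and C6-O1. A ring of six atoms closes in the product, with the methylsulfonyl group on its alkene at C8. C9-O1 drops to a single bond, C2-C8 drops to a single bond, C4-C6 drops to a single bond, and C8-C4 rises to a double bond.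

Now the one change. The second member keeps the diene and takes the aldehyde `c1coc(C[CH:9]=[O:1])n1`. Its oxazol-2-yl ring has a nitrogen where the 2-furyl ring has a carbon, right beside the ring atom that bears the methylene. The changed ring sits on the methylene, and the methylene sits on C9.

What should that do at the reacting atoms? The forecaster reasoned that the ring could act on C9 only through the methylene. It expected the nitrogen to make the oxazol-2-yl ring pull harder through the methylene than the 2-furyl ring. That pull should leave C9 a touch more electrophilic. The forecaster thought the diene would be the nucleophile and the carbonyl the electrophile. The oxazol-2-yl member should then have the lower barrier. The forecaster judged that a pull passed on this way would leave only a small gap between the members.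

First, our convention: unless the sentence names something else, read every energy as electronic energy at ωB97M-V/def2-TZVP on geometries from B3LYP-D3(BJ)/def2-SVP in the gas phase and every barrier as measured from the separated molecules. The blind forecast that the oxazol-2-yl member would have the lower barrier holds: the barrier in electronic energy above the separated molecules at ωB97M-V/def2-TZVP//B3LYP-D3(BJ)/def2-SVP in the gas phase for the 2-furyl member, 21.8 kcal/mol, is higher than that for the oxazol-2-yl member, 20.4 kcal/mol. On the size of the gap, the blind forecast of 1.0 kcal/mol for the gap by which the oxazol-2-yl member would lie below the other, both barriers taken in electronic energy above the separated molecules at ωB97M-V/def2-TZVP//B3LYP-D3(BJ)/def2-SVP in the gas phase, came out 0.4 kcal/mol too small, which counts as a hit. From the 2-furyl member to the oxazol-2-yl member, the barrier in electronic energy above the separated molecules at ωB97M-V/def2-TZVP//B3LYP-D3(BJ)/def2-SVP in the gas phase of the oxazol-2-yl member lies 1.4 kcal/mol below that of the 2-furyl member.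

Now we look at each transition state in turn. In the 2-furyl member the reacting atoms form a ring of six atoms, endo. In the oxazol-2-yl member they form a ring of six atoms, endo. The bond to ask about next is C2-C9, and then C6-O1, with the charges on C2, C6, C9 and O1 beside them. For these we need our scale: bond orders are Wiberg bond orders in the IAO basis and charges are IAO charges, at B3LYP-D3(BJ)/def2-SVP. The two members are about the same in the share of its change in bond order that C2-C9 has made, the share of its change in bond order that C6-O1 has made, the charge on C2, the charge on C6, the charge on C9 and the charge on O1, all at the transition state. Along the path, the transition state is central in both members.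

Where does the step end? The reaction energy in electronic energy between the separate, relaxed molecules of the two sides at ωB97M-V/def2-TZVP//B3LYP-D3(BJ)/def2-SVP in the gas phase for the 2-furyl member, -32.8 kcal/mol, and that for the oxazol-2-yl member, -33.4 kcal/mol, are about the same.

We finish on the level that built the geometries. The barrier in electronic energy above the separated molecules at B3LYP-D3(BJ)/def2-SVP in the gas phase for the 2-furyl member, 14.4 kcal/mol, is higher than that for the oxazol-2-yl member, 13.0 kcal/mol.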